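`CC[N+:8](=[CH2:6])[O-:5].C[C:2]#[C:7]Br`

The ring of atoms in which the bonds change has five members at the saddle point: C6, N8, O5, C2 and C7, in the reaction `CC[N+:8](=[CH2:6])[O-:5].C[C:2]#[C:7]Br>>CC[N:8]1[CH2:6][C:7](Br)=[C:2](C)[O:5]1`. The step drawn here, read from left to right, is a 1,3-dipolar cycloaddition of a nitrone to an alkyne.

The nitrone is `[CH2:6]=[N+:8]([O-:5])CC`. Its three reacting atoms form a chain from C6 through N8 to O5. C6 is a methylene end, with two hydrogens and a double bond to N8. N8 carries the formal plus charge and an ethyl group. O5 carries the formal minus charge and has N8 as its one neighbour. The alkyne is `C[C:2]#[C:7]Br`. Its two reacting atoms are C2 and C7, joined by the triple bond, and the two ends bear different groups: C2 has a methyl group and C7 has a bromine atom.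

Now the bonds as drawn. C6-C7 forms, a new bond from the methylene end of the nitrone to the bromine-bearing carbon of the alkyne. O5-C2 forms, a new bond from the oxygen of the nitrone to the methyl-bearing carbon of the alkyne. These two new bonds close the ring of the product, `CC[N:8]1[CH2:6][C:7](Br)=[C:2](C)[O:5]1`. C6-N8 drops to a single bond. C7-C2 drops to a double bond. N8-O5 stands as a single bond in both drawings.

Reading round the ring of the product, the atoms run N8, C6, C7, C2, O5 and back to N8. N8 now has three single bonds, to the ethyl group, to C6 and to O5, and it carries no formal charge. O5 also carries no formal charge, and it stands between N8 and C2. C6 keeps its two hydrogens and stands between N8 and C7. The double bond of the product has the bromine atom on C7 and the methyl group on C2. Two molecules have become one, and every atom of both is kept. The ethyl group on N8, the methyl group on C2 and the bromine atom on C7 keep their own bonds through the step.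

Counted from the complex of the two partners, the energies are electronic, at B3LYP-D3(BJ)/def2-SVP in the gas phase; how far a bond has come is measured by the share made of its change in Wiberg bond order from end to end of the path. The step has a barrier of 14.9 kcal/mol and a reaction energy of -46.8 kcal/mol. The saddle point has C6-C7 at 2.18 Å (bond order 0.33) and O5-C2 at 2.22 Å (bond order 0.26). There the two forming bonds have come 29% of their way on the mean; in its class, 223 steps computed alike, the median is 31% and eight of ten lie between 28% and 33%: this step lies at the lower edge of that span, within a point of its end. Of these steps the half with a reaction energy of -43.3 kcal/mol or under has its saddle points at a median of 29%, the other half at 32%: in this class the bonds have come less far at the saddle points of the more downhill steps; this step is of the more downhill half. Three classes computed alike, in the order of their median reaction energies, each with that median and with the median of how far the bonds have come at its saddle points: this step's class, 223 steps: -43.3 kcal/mol, 31%; a [2+2] cycloaddition of a ketene with an alkene to a cyclobutanone, 53 steps: -28.4 kcal/mol, 41%; a loss of dinitrogen from a 2,5-disubstituted tetrazole to a nitrile imine, 74 steps: +20.4 kcal/mol, 68%. In this step's class the bonds have come within 3 points of the class's median in eight of ten or more of the steps: so much to allow for on a next step of the class; less far the more downhill that next step is.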